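`CC(=O)[C:3]([CH:7]=[CH2:6])=[CH2:1].Clc1ccccc1[CH:2]=[O:5]`

The ring in which the bonds change runs through C1, C3, C7, C6, O5 and C2, six atoms at the saddle point of the step `CC(=O)[C:3]([CH:7]=[CH2:6])=[CH2:1].Clc1ccccc1[CH:2]=[O:5]>>CC(=O)[C:3]1=[CH:7][CH2:6][O:5][C@@H:2](c2ccccc2Cl)[CH2:1]1`. The step drawn here, read from left to right, is a hetero-Diels-Alder reaction of a diene with a heterodienophile. Read the drawn structures atom by atom. C1-C2 and C6-O5 are the two new bonds. C3-C7 rises to a double bond. C1-C3 drops to a single bond, C7-C6 drops to a single bond, and C2-O5 drops to a single bond. The transition state in the calculation is endo.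

The saddle point and the minima on both sides were optimised at B3LYP-D3(BJ)/def2-SVP, and every other level here is a single point on those geometries. Two things have to be known. How high is the barrier at the geometry's own level, and what does it come to at each of the others?

The level is B3LYP-D3(BJ)/def2-SVP in the gas phase, the energies are given in electronic energy and a barrier is counted from the separated molecules, unless something else is named. The step has a barrier of 12.6 kcal/mol at B3LYP-D3(BJ)/def2-SVP in the gas phase, in electronic energy, above the separated molecules. And what stands at the other end of the path? The calculation puts there a reaction energy of -29.9 kcal/mol at B3LYP-D3(BJ)/def2-SVP in the gas phase, in electronic energy, between the separate, relaxed molecules of the two sides.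

A sceptic exchanges the basis set alone and asks again. This single point yields a barrier of 12.5 kcal/mol at B3LYP-D3(BJ)/6-31G(d)//B3LYP-D3(BJ)/def2-SVP in the gas phase, in electronic energy, above the separated molecules. Beside it stands a reaction energy of -29.2 kcal/mol at B3LYP-D3(BJ)/6-31G(d)//B3LYP-D3(BJ)/def2-SVP in the gas phase, in electronic energy, between the separate, relaxed molecules of the two sides. From B3LYP-D3(BJ)/def2-SVP to B3LYP-D3(BJ)/6-31G(d)//B3LYP-D3(BJ)/def2-SVP the barrier, counted from the separated molecules, moves by 0.1 kcal/mol: the two values count as about the same; both barriers are in electronic energy in the gas phase.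

Next, with that basis set kept, the name loses its dispersion term: what does that level return? The answer is a barrier of 25.1 kcal/mol at B3LYP/6-31G(d)//B3LYP-D3(BJ)/def2-SVP in the gas phase, in electronic energy, above the separated molecules. For the whole step there is a reaction energy of -22.3 kcal/mol at B3LYP/6-31G(d)//B3LYP-D3(BJ)/def2-SVP in the gas phase, in electronic energy, between the separate, relaxed molecules of the two sides. From B3LYP-D3(BJ)/def2-SVP to B3LYP/6-31G(d)//B3LYP-D3(BJ)/def2-SVP the barrier, counted from the separated molecules, rises by 12.5 kcal/mol; both barriers are in electronic energy in the gas phase.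

A second functional remains, with two basis sets. What does it return with the basis set just used? It yields a barrier of 15.4 kcal/mol at M06-2X/6-31G(d)//B3LYP-D3(BJ)/def2-SVP in the gas phase, in electronic energy, above the separated molecules. The two ends of the step are separated by a reaction energy of -35.7 kcal/mol at M06-2X/6-31G(d)//B3LYP-D3(BJ)/def2-SVP in the gas phase, in electronic energy, between the separate, relaxed molecules of the two sides. From B3LYP-D3(BJ)/def2-SVP to M06-2X/6-31G(d)//B3LYP-D3(BJ)/def2-SVP the barrier, counted from the separated molecules, rises by 2.8 kcal/mol; both barriers are in electronic energy in the gas phase.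

One question is left: what stands at the last level? The single point there has a barrier of 16.6 kcal/mol at M06-2X/6-311+G(d,p)//B3LYP-D3(BJ)/def2-SVP in the gas phase, in electronic energy, above the separated molecules. For the step as a whole it has a reaction energy of -32.4 kcal/mol at M06-2X/6-311+G(d,p)//B3LYP-D3(BJ)/def2-SVP in the gas phase, in electronic energy, between the separate, relaxed molecules of the two sides. From B3LYP-D3(BJ)/def2-SVP to M06-2X/6-311+G(d,p)//B3LYP-D3(BJ)/def2-SVP the barrier, counted from the separated molecules, rises by 4.0 kcal/mol; both barriers are in electronic energy in the gas phase.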